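Study notes on this step, structures first. One partner is `CC(C)/[CH:2]=[S+:9]/[O-:4]`: an isopropyl group sits on C2, which also carries one hydrogen and is double-bonded to S9, and S9 in turn carries O4. As drawn, S9 has a formal plus charge and O4 a formal minus charge. The other partner is `CC(C)O[CH:8]=[CH2:6]`: an isopropoxy group sits on C8, C8 is double-bonded to C6, and C6 is the bare methylene end. So each partner has its branched group right on a reacting carbon.

What comes out is `CC(C)O[C@H:8]1[C@H:2](C(C)C)[S:9][O:4][CH2:6]1`, a saturated ring of five atoms, running C8, C2, S9, O4, C6 and back to C8. Which end goes to which end? Read the ring: C2 is bonded to C8, and O4 is bonded to C6. Three ring atoms come from the first partner and two from the second, and the isopropyl and isopropoxy groups end up on neighbouring ring carbons, both of them stereocentres as drawn.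

Bookkeeping: two bonds form, C2-C8 and O4-C6. C2-S9 drops to a single bond, and C8-C6 drops to a single bond. S9-O4 is drawn as a single line on both sides, and the formal charges on S9 and O4 are gone in the product. Nothing breaks as drawn. At the saddle point the reacting atoms form a ring of five atoms, and the transition state is exo. How high is that saddle point?

Energies are electronic, at B3LYP-D3(BJ)/def2-SVP; the barrier is counted from the complex of the two partners; each number in a solvent rests on single points at the gas-phase geometries and is set against the gas phase; 0.5 kcal/mol or less counts as about the same. For this exo saddle point the calculation gives a barrier of 21.2 kcal/mol in the gas phase. The saddle point in question is the one that joins C2 to C8 and O4 to C6. The conductor-like model raises the barrier by 1.7 kcal/mol in acetonitrile and raises it by 0.9 kcal/mol in toluene. SMD raises the barrier by 1.0 kcal/mol in acetonitrile and raises it by 0.3 kcal/mol in toluene: the second counts as about the same as in the gas phase. For acetonitrile SMD leaves the barrier 0.7 kcal/mol below the conductor-like model's, the larger of the two gaps between the models. The charges are IAO charges. The labelled atoms are C2, S9 and O4 of the first partner and C8 and C6 of the second, and at them C2-C8 and O4-C6 form, and C2-S9 and C8-C6 drop to single bonds. At the transition state the labelled atoms bear 0.72 e less charge, signs aside, than at the reactant end of the path. In every 100 steps computed alike whose labelled atoms bear over 0.10 e less charge, signs aside, at the transition state, acetonitrile in the conductor-like model lowers the barrier in 31, raises it in 34 and leaves it about the same in 35: this step belongs to the 34 with the higher barrier; in SMD acetonitrile raises this step's barrier. A basis as small as def2-SVP describes oxidised sulfur poorly. With the geometries unchanged, a better level, ωB97M-V/def2-TZVP, gives this step a gas-phase barrier of 30.4 kcal/mol.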